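How far does the barrier of this one saddle point differ from level to level?

Begin with the groups on the reacting atoms in the drawing, `[N-:4]=[N+:5]=[O:9].CC(C)[C:7](C)=[CH2:6]>>CC(C)[C@@:7]1(C)[O:9][N:5]=[N:4][CH2:6]1`. C7 carries a methyl group and an isopropyl group, and C6, bonded to it, is a plain methylene end. In the nitrous oxide, N4 and O9 are the two ends, with N5 between them; N4 bears the formal negative charge and N5 the formal positive one. Two bonds form, O9-C7 and N4-C6. O9-N5 and C7-C6 each drop to a single bond. The product holds a ring of five atoms: C7, O9, N5, N4 and C6.

The step drawn here, read from left to right, is a 1,3-dipolar cycloaddition of nitrous oxide to an alkene.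

Your question needs one fixed set of structures. The saddle point, where the reacting atoms form a ring of five atoms, and the minima on both sides were optimised at B3LYP-D3(BJ)/def2-SVP. Every other level is a single point on those geometries. Two questions are open. How high is the barrier at each level, and how large is the reaction energy? We take the levels one at a time.

What follows is electronic energy at B3LYP-D3(BJ)/def2-SVP in the gas phase, with each barrier counted from the separated molecules, wherever nothing else is named. The calculation finds a barrier that comes to 21.6 kcal/mol above the separated molecules, in electronic energy at B3LYP-D3(BJ)/def2-SVP in the gas phase. For the step as a whole it arrives at a reaction energy of -10.3 kcal/mol between the separate, relaxed molecules of the two sides, in electronic energy at B3LYP-D3(BJ)/def2-SVP in the gas phase.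

Now leave the dispersion term out and keep the basis set. The step then has a barrier that comes to 27.1 kcal/mol above the separated molecules, in electronic energy at B3LYP/def2-SVP//B3LYP-D3(BJ)/def2-SVP in the gas phase. The two sides stand apart by a reaction energy of -5.1 kcal/mol between the separate, relaxed molecules of the two sides, in electronic energy at B3LYP/def2-SVP//B3LYP-D3(BJ)/def2-SVP in the gas phase. What does that term do here? At B3LYP-D3(BJ)/def2-SVP, in electronic energy, the D3(BJ) dispersion term lowers the barrier, counted from the separated molecules, by 5.5 kcal/mol.

A change of basis set comes next, still with no dispersion term. Here the saddle point lies at a barrier that comes to 24.9 kcal/mol above the separated molecules, in electronic energy at B3LYP/6-31G(d)//B3LYP-D3(BJ)/def2-SVP in the gas phase. The step carries a reaction energy of -9.6 kcal/mol between the separate, relaxed molecules of the two sides, in electronic energy at B3LYP/6-31G(d)//B3LYP-D3(BJ)/def2-SVP in the gas phase. In electronic energy in the gas phase, the change from B3LYP-D3(BJ)/def2-SVP to B3LYP/6-31G(d)//B3LYP-D3(BJ)/def2-SVP raises the barrier, counted from the separated molecules, by 3.3 kcal/mol.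

Then we stay on that basis set and take another functional. The saddle point now stands at a barrier that comes to 24.4 kcal/mol above the separated molecules, in electronic energy at M06-2X/6-31G(d)//B3LYP-D3(BJ)/def2-SVP in the gas phase. The two sides are separated by a reaction energy of -20.9 kcal/mol between the separate, relaxed molecules of the two sides, in electronic energy at M06-2X/6-31G(d)//B3LYP-D3(BJ)/def2-SVP in the gas phase. In electronic energy in the gas phase, the change from B3LYP-D3(BJ)/def2-SVP to M06-2X/6-31G(d)//B3LYP-D3(BJ)/def2-SVP raises the barrier, counted from the separated molecules, by 2.8 kcal/mol.

The last level returns to the basis set we began with, with one more functional and a dispersion term. It assigns the step a barrier that comes to 22.3 kcal/mol above the separated molecules, in electronic energy at PBE0-D3(BJ)/def2-SVP//B3LYP-D3(BJ)/def2-SVP in the gas phase. For the two sides we read a reaction energy of -15.2 kcal/mol between the separate, relaxed molecules of the two sides, in electronic energy at PBE0-D3(BJ)/def2-SVP//B3LYP-D3(BJ)/def2-SVP in the gas phase. In electronic energy in the gas phase, the change from B3LYP-D3(BJ)/def2-SVP to PBE0-D3(BJ)/def2-SVP//B3LYP-D3(BJ)/def2-SVP moves the barrier, counted from the separated molecules, by 0.7 kcal/mol: the two values count as about the same. Outside that comparison, ωB97M-V/def2-TZVP, which benchmarks usually find more accurate, gives this step a barrier of 27.5 kcal/mol and a reaction energy of -14.7 kcal/mol on the same geometries.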